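The forecaster could see the two drawn molecules, the products, the list of bonds that change, and the method by which the step was to be treated. It could see no energy, no length, no bond order and no charge. The step is `C#[C:7][CH2:9][OH:8].N[C:2](O)=[O:4]>>[O:8]=[CH2:9].C#[C:7][C:2](N)(O)[OH:4]`. In it partner A is `C#[C:7][CH2:9][OH:8]`, which bears H8, C7, O8 and C9, and partner B is `N[C:2](=[O:4])O`, which bears C2 and O4. The drawn structures say what has to happen. The hydroxyl hydrogen H8 leaves O8 and goes to the carbonyl oxygen O4. The alkyne carbon C7 leaves the methylene carbon C9 and is joined to the carbonyl carbon C2. Two bonds form and two bonds break. What is left of the alcohol, C9 and O8, departs as `[CH2:9]=[O:8]`, in which C9-O8 rises to a double bond. In the other product, `C#[C:7][C:2](N)(O)[OH:4]`, C2 carries the amino group, two hydroxyl groups and the alkynyl group, and C2-O4 drops to a single bond. The reacting atoms form a ring of six atoms at the transition state.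

From these structures the forecaster reasoned toward a barrier. It reasoned that the amino group and the hydroxyl group on C2 push electron density into the carbonyl carbon, so that C2 would be a reluctant acceptor for the incoming carbon. The forecaster judged that the product centre with its three heteroatom substituents would be thermodynamically poor. It thought that cutting the bond between an alkyne carbon and a saturated carbon would be costly, and that the alkynyl group would be a weak carbanion-like migrating group. The forecaster argued that the new carbonyl group of the small product and the new hydroxyl group would not compensate for these costs. The step was therefore expected to cost energy and to have a high barrier. The forecaster inferred that the saddle point of such a step should look like the products, and it pictured the new carbon-carbon bond as advanced and the hydrogen as largely handed over. For the distance of the hydrogen from its old oxygen it guessed only a moderate stretch.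

The geometry comes before the energies. In the optimised saddle point the new carbon-carbon contact shows a C7-C2 distance of 2.08 Å at the transition state, to be set beside a C7-C2 distance of 1.51 Å at the product end of the path. The blind forecast of 2.05 Å for C7-C2 at the transition state was 0.03 Å too short, which counts as a hit. The carbon-carbon bond that is given up has a C9-C7 distance of 1.47 Å at the reactant end of the path and a C9-C7 distance of 2.19 Å at the transition state. The hydrogen begins with an O8-H8 distance of 0.99 Å at the reactant end of the path, and the saddle point has an O8-H8 distance of 1.57 Å at the transition state. On this distance, the forecast of 1.25 Å for O8-H8 was 0.32 Å too short. On the receiving side of the transfer the calculation finds an H8-O4 distance of 1.01 Å, against an H8-O4 distance of 0.98 Å at the product end of the path. The vibration that carries the system across the saddle point has a single imaginary frequency of 475i cm-1; within it C7-C2 makes up 52% of the stretching of the four forming and breaking bonds in the imaginary mode, and H8-O4 makes up 2% of the stretching of the four forming and breaking bonds in the imaginary mode.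

The height of the saddle point is the next question, and it needs a convention: the level is ωB97M-V/def2-TZVP//B3LYP-D3(BJ)/def2-SVP in the gas phase and the energies are given in electronic energy, unless something else is named; a barrier is counted from the separated molecules. The geometry method itself yields a barrier in electronic energy above the separated molecules at B3LYP-D3(BJ)/def2-SVP in the gas phase that comes to 52.9 kcal/mol. Each molecule has to be deformed on the way, and the electronic distortion energy of partner A at B3LYP-D3(BJ)/def2-SVP in the gas phase, 131.0 kcal/mol, is larger than that of partner B, 26.2 kcal/mol. Against these costs stands an electronic interaction energy of -104.2 kcal/mol between the two distorted partners at the transition state at B3LYP-D3(BJ)/def2-SVP in the gas phase. The products lie at a reaction energy in electronic energy between the separate, relaxed molecules of the two sides at ωB97M-V/def2-TZVP//B3LYP-D3(BJ)/def2-SVP in the gas phase that comes to 32.7 kcal/mol. The refined single-point treatment gives a barrier in electronic energy above the separated molecules at ωB97M-V/def2-TZVP//B3LYP-D3(BJ)/def2-SVP in the gas phase that comes to 61.5 kcal/mol. The blind forecast of 45.0 kcal/mol for the barrier in electronic energy above the separated molecules at ωB97M-V/def2-TZVP//B3LYP-D3(BJ)/def2-SVP in the gas phase was 16.5 kcal/mol too low.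

What remains is how far each bond has come at the saddle point. For this, by bond order is meant the Wiberg bond order in the IAO basis, by charge the IAO charge, at B3LYP-D3(BJ)/def2-SVP. For the hydrogen transfer, O8-H8 stands at 86% of its change in bond order at the transition state, and H8-O4 stands at 84% of its change in bond order. For the two carbon-carbon bonds, C9-C7 stands at 70% of its change in bond order, and C7-C2 stands at 40% of its change in bond order. Over the whole set, the four forming and breaking bonds have made 70% of their change in bond order on average. As to the place of the saddle point on the path, the blind forecast that the transition state would be late holds: the saddle point is late.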